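The opening thought on seeing `Cn1cc[n:6]c1.CO[CH2:8][Br:9]>>CO[CH2:8][n+:6]1ccn(C)c1.[Br-:9]` goes to the ring nitrogen that carries no substituent and to the carbon that holds the bromine. In the drawing, a five-membered ring contains two nitrogens, one bearing a methyl group and the other, N6, bearing nothing. C8 is bonded to an ether oxygen, which also carries a methyl group, and to Br9. Both reactants are neutral as drawn. The new bond N6-C8 forms and C8-Br9 breaks, and the ring ends with a formal positive charge beside a bromide anion. Both changes of bonding involve C8.

The step drawn here, read from left to right, is a Menshutkin-type alkylation of an azine or azole at nitrogen by an alkyl halide.

Partner A is `Cn1cc[n:6]c1`, which bears N6, and partner B is `CO[CH2:8][Br:9]`, which bears C8 and Br9.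

The forecaster reasoned that the oxygen on C8 would stabilise positive charge developing at that carbon. It thought that bromide should therefore depart readily. The forecaster judged that the azole nitrogen would be a moderate nucleophile. It argued that the polar medium should stabilise a transition state that separates charge. The forecaster assumed that the cost of bringing the partners together would already be paid in a barrier counted from their complex. It reasoned that what remained should be mostly electronic reorganisation. The forecaster inferred a single value for the barrier from these points. It expected the carbon-bromine bond to be stretched at the transition state through the help of the oxygen. It expected the new nitrogen-carbon bond to be still long at that point. The forecaster concluded that the stretched old bond, the unformed new bond and an exergonic step would make the transition state central.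

The account now passes to the calculation, and to the saddle point that connects the two ends of the step. The calculation locates that point with a single imaginary frequency of 197i cm-1, and the path runs in one stage.

The breaking bond is the natural place to start, with C8-Br9 at 2.07 Å at the reactant end of the path. The path then brings C8-Br9 at 2.60 Å at the transition state, and the forecast of 2.45 Å for C8-Br9 proved 0.15 Å too short, which counts as a hit.

What of the bond that is to form? On that side, the optimised structure has N6-C8 at 2.47 Å. The forecast of 2.25 Å for N6-C8 proved 0.22 Å too short. The finished cation holds N6-C8 at 1.48 Å at the product end of the path.

Lengths are one measure of these bonds, and electronic structure offers another. The bond orders are of Wiberg's kind, in the IAO basis and the charges are IAO charges, at B3LYP-D3(BJ)/ma-def2-SVP (with p functions on hydrogen). The saddle point has N6-C8 with a bond order of 0.14 at the transition state and C8-Br9 with a bond order of 0.37. How far have the two bonds come? N6-C8 stands at 15% of its change in bond order, and C8-Br9 stands at 56% of its change in bond order. On average the two forming and breaking bonds stand at 36% of their change in bond order. C8-Br9 is further along than N6-C8 at the transition state. On the character of the saddle point, the blind forecast that the transition state would be central does not hold: this is an early transition state.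

What charge does the bromine carry along the way? The calculation has Br9 with a charge of -0.24 e at the reactant end of the path and Br9 with a charge of -0.71 e at the transition state. Across the pair, partner A has given up 0.12 e of charge at the transition state, and partner B has taken up 0.12 e of charge at the transition state.

The frontier orbitals of the two partners come next. The gap from the HOMO of partner B to the LUMO of partner A at B3LYP-D3(BJ)/ma-def2-SVP (with p functions on hydrogen), 7.8 eV, is larger than the gap from the HOMO of partner A to the LUMO of partner B at B3LYP-D3(BJ)/ma-def2-SVP (with p functions on hydrogen), 5.7 eV. For the pairing of partner A with partner B, the orbitals in question are the HOMO of partner A at -6.6 eV at B3LYP-D3(BJ)/ma-def2-SVP (with p functions on hydrogen) and the LUMO of partner B at -0.9 eV at B3LYP-D3(BJ)/ma-def2-SVP (with p functions on hydrogen).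

Energies enter the account at this point, and their convention needs stating: unless something else is named, an energy here is a free energy (low modes after Grimme, 1 M) at ωB97M-V/def2-TZVP on geometries from B3LYP-D3(BJ)/ma-def2-SVP (with p functions on hydrogen) in a conductor-like polarizable continuum model of acetonitrile and a barrier is counted from the complex of the two partners; the geometries were optimised in that medium too. The step as a whole carries a -20.4 kcal/mol reaction energy at ωB97M-V/def2-TZVP//B3LYP-D3(BJ)/ma-def2-SVP (with p functions on hydrogen) in a conductor-like polarizable continuum model of acetonitrile, in free energy (low modes after Grimme, 1 M), between the minima at the two ends of the path.

Deformation of the partners and their interaction at the saddle point are the next question. The 0.1 kcal/mol of electronic energy to distort partner A, the 8.1 kcal/mol of electronic energy to distort partner B and the electronic interaction energy of -5.6 kcal/mol between them add up to the barrier of 2.6 kcal/mol in electronic energy above the separated molecules at B3LYP-D3(BJ)/ma-def2-SVP (with p functions on hydrogen) in a conductor-like polarizable continuum model of acetonitrile.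

How high is the step itself? It faces an 8.0 kcal/mol barrier at ωB97M-V/def2-TZVP//B3LYP-D3(BJ)/ma-def2-SVP (with p functions on hydrogen) in a conductor-like polarizable continuum model of acetonitrile, in free energy (low modes after Grimme, 1 M), above the complex of the two partners. The blind forecast of 13.0 kcal/mol for the barrier in free energy (low modes after Grimme, 1 M) above the complex of the two partners at ωB97M-V/def2-TZVP//B3LYP-D3(BJ)/ma-def2-SVP (with p functions on hydrogen) in a conductor-like polarizable continuum model of acetonitrile proved 5.0 kcal/mol too high.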